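The bonds to be made and broken are read from the labelled reaction `C/[N:1]=[N+:4](\C)[N-:9]c1ccc(F)cc1.Br[C:3]#[CH:7]>>C[N:1]1[N:4](C)[N:9](c2ccc(F)cc2)[CH:7]=[C:3]1Br`. As drawn, from left to right, this step is a 1,3-dipolar cycloaddition of an azimine to an alkyne. Two bonds form, N1-C3 and N9-C7, and no bond breaks outright. The double bond N1-N4 drops to a single bond. The triple bond C3-C7 drops to a double bond. The azimine `C/[N:1]=[N+:4](\C)[N-:9]c1ccc(F)cc1` is an open chain of three nitrogen atoms: N1 is bonded to N4, and N4 is bonded to N9. N1 stands at one end of the chain and carries a methyl group. N4 is the middle atom, with a second methyl group and the formal positive charge. N9 stands at the other end, with the formal negative charge and a phenyl ring that has fluorine para to the nitrogen. The alkyne `[CH:7]#[C:3]Br` is neutral and has two carbon atoms: C3 bears bromine and C7 bears hydrogen. The step as drawn joins the methyl-bearing end of the chain, N1, to the bromine-bearing carbon, C3, and the aryl-bearing end, N9, to the hydrogen-bearing carbon, C7. At the saddle point the reacting atoms form a ring of five atoms. The product `C[N:1]1[C:3](Br)=[CH:7][N:9](c2ccc(F)cc2)[N:4]1C` holds a new ring in which three nitrogen atoms in a row are closed by the two former alkyne carbons, and it carries no formal charge. N1 now bears its methyl group, N4 and C3, while N9 bears its aryl group, N4 and C7. C3 keeps its bromine and C7 its hydrogen, on the new ring double bond. Gas phase, electronic energies, barriers from the separated molecules; the geometries come from B3LYP-D3(BJ)/def2-SVP. At B3LYP/def2-SVP this step's barrier is 20.8 kcal/mol, at B3LYP-D3(BJ)/def2-SVP 11.4 kcal/mol: a move by -9.4 kcal/mol. For that change the class's median is -8.8 kcal/mol over 255 steps computed alike; eight of ten lie between -10.2 kcal/mol and -7.4 kcal/mol; this step lies inside that span. For a next step of this class computed alike: add the class's median to the barrier at B3LYP/def2-SVP and allow for 1.4 kcal/mol: so near the sum came to the barrier at B3LYP-D3(BJ)/def2-SVP in eight of ten or more of these steps. This step's own sum, 12.0 kcal/mol, misses its barrier at B3LYP-D3(BJ)/def2-SVP by 0.6 kcal/mol: within the allowance.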